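Which bonds have to be made and broken in `CC(C)(C)O[C:1]1=[C:4](C(F)(F)F)[CH2:3][S:8](=O)(=O)[CH2:2]1>>CC(C)(C)O[C:1]([C:4](C(F)(F)F)=[CH2:3])=[CH2:2].O=[S:8]=O`, and what stands on each side of this step?

C3-S8 and C2-S8 break, C3-C4 rises to a double bond, C1-C2 rises to a double bond, and C4-C1 drops to a single bond. The step drawn here, read from left to right, is a cheletropic loss of sulfur dioxide from a 3-sulfolene to a diene.

The reactant is a cyclic sulfone, one five-membered ring of four carbons and one sulfur. S8 carries two doubly bonded oxygens, and its two ring neighbours are the methylene carbons C2 and C3, each with two hydrogens and no other substituent. The remaining ring atoms, C1 and C4, are joined to each other by the double bond of the reactant, and both lack hydrogen. C1 is bonded to C2, to C4 and to the oxygen of a tert-butoxy group. C4 is bonded to C3, to C1 and to the carbon of a trifluoromethyl group. The right side holds two separate molecules and no ring, and every species is drawn neutral. One molecule is the open-chain diene `[CH2:2]=[C:1](OC(C)(C)C)[C:4](=[CH2:3])C(F)(F)F`, a chain of four carbons in the order C2, C1, C4, C3, with methylene ends at C2 and C3. Its two inner carbons bear different groups, so the diene is unsymmetrical. The other molecule is sulfur dioxide `O=[S:8]=O`: S8 with its two oxygens, as a molecule of its own.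

Only the level of the energy changes: the geometries are those of B3LYP-D3(BJ)/def2-SVP; the comparison is of electronic energies in the gas phase; a reaction energy is the difference between the separate, relaxed molecules of the two sides. The reaction energy of this step is 15.3 kcal/mol at M06-2X/def2-TZVP, 17.1 kcal/mol at ωB97M-V/def2-TZVP; that is a shift of +1.8 kcal/mol. In this class, with 493 steps counted, the median shift is +0.8 kcal/mol, with eight of ten between +0.4 kcal/mol and +1.5 kcal/mol; this step is among those counted and lies over that span. For a further step of this class, the estimate of the reaction energy at ωB97M-V/def2-TZVP is the value at M06-2X/def2-TZVP plus 0.8 kcal/mol, give or take 0.7 kcal/mol, as far as that span reaches from the median; such a margin covers the move from one level to the other and says nothing of the error left at the second. For this step the rule yields 15.3 kcal/mol plus 0.8 kcal/mol, that is 16.1 kcal/mol, where ωB97M-V/def2-TZVP gives 17.1 kcal/mol; 1.0 kcal/mol apart, outside the margin.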